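`Fc1ccc(-c2ccccc2[C:5]2=[CH:1][C:2](=[O:7])[C:6](=[O:8])[O:9]2)cc1>>Fc1ccc(-c2ccccc2[C:5]([CH:1]=[C:2]=[O:7])=[O:9])cc1.[C-:6]#[O+:8]`

`c1ccc([C:5]2=[CH:1][C:2](=[O:7])[C:6](=[O:8])[O:9]2)c(C2OCCO2)c1>>c1ccc([C:5]([CH:1]=[C:2]=[O:7])=[O:9])c(C2OCCO2)c1.[C-:6]#[O+:8]`

The two reactions drawn here belong to one class: read from left to right, each is a loss of carbon monoxide from a furan-2,3-dione to an alpha-oxoketene.

The two reactants differ at one position: the benzene ring on C5 carries a 4-fluorophenyl group in the 4-fluorophenyl member and a 1,3-dioxolan-2-yl group in the 1,3-dioxolan-2-yl member. Each reactant holds a five-membered ring of C5, C1, C2, C6 and O9, with a ring double bond between C1 and C5, a carbonyl oxygen O7 on C2 and a carbonyl oxygen O8 on C6. O9 links C6 to C5, and C1 carries one hydrogen. In both members O9-C6 breaks and C6-C2 breaks, and no bond forms. C6 leaves the ring with O8, and C6-O8 becomes the triple bond of carbon monoxide. In the remaining fragment, O9-C5 rises to a double bond, C1-C5 drops to a single bond and C2-C1 rises to a double bond. The changed group stands on the benzene carbon ortho to the one bonded to C5, three bonds from C5, and is bonded to no reacting atom. The 4-fluorophenyl group is a further benzene ring with fluorine para to its link; the 1,3-dioxolan-2-yl group is a saturated five-membered ring with two oxygens, linked through the carbon between them. Each member gives carbon monoxide and an open chain in which C5 is a ketone carbon bearing O9, joined through C1 to the ketene carbon C2 with O7 on it.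

For either member a barrier is the height above the reactant at its lowest located minimum; no structure is optimised anew for either level: the geometries are those of B3LYP-D3(BJ)/def2-SVP; a gap is called only where it is larger than 1.0 kcal/mol; the numbers compared are electronic energies in the gas phase. At B3LYP-D3(BJ)/def2-SVP the calculation gives 28.4 kcal/mol for the 4-fluorophenyl member and 29.9 kcal/mol for the 1,3-dioxolan-2-yl member; the 4-fluorophenyl member's is the lower by 1.5 kcal/mol. For the 4-fluorophenyl member the barrier at ωB97M-V/def2-TZVP is 27.9 kcal/mol, for the 1,3-dioxolan-2-yl member it is 29.1 kcal/mol, a gap of 1.2 kcal/mol with the 4-fluorophenyl member as the lower. The barriers move by -0.5 kcal/mol for the 4-fluorophenyl member and by -0.8 kcal/mol for the 1,3-dioxolan-2-yl member between B3LYP-D3(BJ)/def2-SVP and ωB97M-V/def2-TZVP; with its sign, as the 1,3-dioxolan-2-yl member's barrier less the 4-fluorophenyl member's, the gap reads +1.5 kcal/mol and then +1.2 kcal/mol: a move of 0.3 kcal/mol. Across 345 counted pairs of 238 reactions in this class, a barrier's move has a median size of 0.7 kcal/mol, a gap's move one of 0.5 kcal/mol, and eight of ten gaps move by no more than 1.9 kcal/mol; where the gap is called at B3LYP-D3(BJ)/def2-SVP, in 196 pairs, the order holds at ωB97M-V/def2-TZVP in 171, turns in 2 and is too close to call in 23; this pair is among those counted. If a further pair of this class is in question, the gap at B3LYP-D3(BJ)/def2-SVP carries over to ωB97M-V/def2-TZVP as it is, within 1.9 kcal/mol in eight cases of ten; a barrier by itself moves by 0.7 kcal/mol in the median, more than a gap (0.5 kcal/mol) but less than twice as far; how true either level is lies outside these numbers. Worked on this pair: a move of 0.3 kcal/mol, within the 1.9 kcal/mol that eight of ten keep; the order of the two holds, with the 4-fluorophenyl member the lower at B3LYP-D3(BJ)/def2-SVP as at ωB97M-V/def2-TZVP.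

How often such an estimate holds was counted on some computed cases of the class; for further cases it may hold less often.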